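`O=[C:9]=[CH2:5].C[C:4]#[C:2]c1ccco1`

Start with the atoms that will react. In the ketene, C9 carries the oxygen and is double-bonded to C5, a methylene end with two hydrogens and no further carbon. In the alkyne, C4 carries a methyl group, and C2 carries a furan ring, joined through the ring carbon next to the ring oxygen. The reaction as drawn is `O=[C:9]=[CH2:5].C[C:4]#[C:2]c1ccco1>>C[C:4]1=[C:2](c2ccco2)[C:9](=O)[CH2:5]1`.

What changes between the two sides of that drawing? C5-C4 and C9-C2 are the new bonds, and C5-C9 drops to a single bond. C2 and C4 stay joined, and the carbon-oxygen double bond stays on C9 as drawn. The product holds a ring of four carbon atoms, with the furan ring and the methyl group on the two ring carbons that share the carbon-carbon double bond. As drawn, from left to right, this step is a [2+2] cycloaddition of a ketene with an alkyne to a cyclobutenone.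

How high is the saddle point that separates these two ends? Before any number, the convention: the level is ωB97M-V/def2-TZVP//B3LYP-D3(BJ)/def2-SVP in the gas phase and the energies are given in electronic energy, unless something else is named; a barrier is counted from the separated molecules. The calculation finds a 28.4 kcal/mol barrier in electronic energy above the separated molecules at ωB97M-V/def2-TZVP//B3LYP-D3(BJ)/def2-SVP in the gas phase for this step.

From where else can the count start? The two partners can settle into a complex ahead of the saddle point, and that minimum is a starting point of its own. The same saddle point carries a 31.9 kcal/mol barrier in electronic energy above the complex of the two partners at ωB97M-V/def2-TZVP//B3LYP-D3(BJ)/def2-SVP in the gas phase.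

How far apart do the two zeros lie? Counted from the complex of the two partners the barrier in electronic energy at B3LYP-D3(BJ)/def2-SVP in the gas phase is 4.9 kcal/mol higher than counted from the separated molecules. Keep basis-set superposition in mind: with a double-zeta basis, partners that sit close use each other's basis functions, so the complex and the saddle point both come out a few kcal/mol too low relative to the separated molecules.

Now keep the geometries and change only the level of theory. What does each level give for this saddle point? The barrier in electronic energy above the separated molecules in the gas phase, always with the saddle point and the minima on both sides as optimised at B3LYP-D3(BJ)/def2-SVP, comes to 21.9 kcal/mol at B3LYP-D3(BJ)/def2-SVP, 19.5 kcal/mol at B3LYP-D3(BJ)/6-31G(d), 21.1 kcal/mol at PBE0-D3(BJ)/def2-TZVP, 28.1 kcal/mol at ωB97X-D/def2-TZVP and 28.4 kcal/mol at ωB97M-V/def2-TZVP.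

And what is each shift, measured against the level at which the geometries were optimised? For the first of these comparisons, in electronic energy in the gas phase, the change from B3LYP-D3(BJ)/def2-SVP to B3LYP-D3(BJ)/6-31G(d)//B3LYP-D3(BJ)/def2-SVP lowers the barrier, counted from the separated molecules, by 2.4 kcal/mol. Next, in electronic energy in the gas phase, the change from B3LYP-D3(BJ)/def2-SVP to PBE0-D3(BJ)/def2-TZVP//B3LYP-D3(BJ)/def2-SVP moves the barrier, counted from the separated molecules, by 0.8 kcal/mol, which counts as about the same. For the third, in electronic energy in the gas phase, the change from B3LYP-D3(BJ)/def2-SVP to ωB97X-D/def2-TZVP//B3LYP-D3(BJ)/def2-SVP raises the barrier, counted from the separated molecules, by 6.2 kcal/mol.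

Where does the step lead? It ends at the cyclobutenone `CC1=C(c2ccco2)C(=O)C1`. The step has a reaction energy of -38.2 kcal/mol in electronic energy between the minima at the two ends of the path at ωB97M-V/def2-TZVP//B3LYP-D3(BJ)/def2-SVP in the gas phase. The path shows a reaction energy of -40.0 kcal/mol in electronic energy between the minima at the two ends of the path at B3LYP-D3(BJ)/def2-SVP in the gas phase.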